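What does the step `N[C:9](=O)[CH3:1].[H]/N=[N:8]/[H]>>[CH4:1].[H]/N=[N:8]/[C:9](N)=O` do to its bonds, and which groups stand at the reacting atoms? In the first reactant, acetamide, the carbonyl carbon C9 bears an oxygen and an amino group, and the methyl carbon C1, with its three hydrogens, is joined to C9. The second reactant is diazene, two nitrogens joined by a double bond, each with one hydrogen of its own: N8 bears H8, and the other nitrogen bears the remaining hydrogen. No formal charge stands on any atom of the drawing. A class here gathers steps in which the same bonds change; in this step a carbon-hydrogen bond forms, a carbon-nitrogen bond forms, a carbon-carbon bond breaks and a hydrogen-nitrogen bond breaks; its fellow members are steps that start from two molecules, from a public data set, recomputed here. In the steps of one class the same bonds change and the same ones share an atom; the members have at most 10 non-hydrogen atoms. At C9, the bond C1-C9 breaks and the bond C9-N8 forms. At H8, the bond N8-H8 breaks and the bond C1-H8 forms. At the saddle point, the reacting atoms C1, C9, N8 and H8 form a ring of four atoms. One product is methane, in which C1 now bears four hydrogens. In the other product, N8 bears the amide carbon C9 in place of H8, and C9 bears N8 in place of C1. Measured from the separated molecules, the two barriers share one level, B3LYP-D3(BJ)/def2-SVP in the gas phase, which also gave geometries and harmonic frequencies; in this class two molecules meet at the saddle point. The energy that vibrations keep at absolute zero, the zero-point energy, differs between starting point and saddle point: that difference is added to the electronic barrier. A correction of -2.9 kcal/mol leads from this step's barrier of 77.6 kcal/mol in electronic energy to 74.7 kcal/mol with zero-point energy. Among 88 steps of this class the correction runs from -2.9 kcal/mol to -0.5 kcal/mol in four cases of five, with -1.9 kcal/mol as its median; the step told here lies at the lower end of that range. With 1.9 kcal/mol taken off, the electronic barrier met the barrier with zero-point energy within 1.4 kcal/mol in at least four of five counted steps; the same serves for a further step of the class. For this step the median correction gives 75.7 kcal/mol, the computed barrier 74.7 kcal/mol: a gap of 1.0 kcal/mol, inside the margin.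

How often such an estimate holds was counted on some computed cases of the class; for further cases it may hold less often.

B3LYP-D3(BJ)/def2-SVP puts this step's electronic barrier too low: on the same geometries ωB97M-V/def2-TZVP gives 89.2 kcal/mol.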